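What has to be known before any barrier can be trusted is which atoms take part. In `C[n:1]1[n:9][n:4][cH:8][n:2]1` the bonds that change all lie among five atoms: N1, N9, N4, C8 and N2, joined in that sequence and closed by the link from N2 to N1. N1 carries the methyl group and C8 carries a hydrogen. The products are `C[N-:1][N+:2]#[CH:8]` and `[N:4]#[N:9]`. Reading one side against the other, C8-N4 breaks and N1-N9 breaks, and N4 and N9 leave as a molecule of their own, while N1, N2 and C8 stay as a chain that still holds the methyl group. At the saddle point the reacting atoms form a ring of five atoms.

The saddle point and the minima on both sides of it were optimised at B3LYP-D3(BJ)/def2-SVP; each other level is a single point on those geometries. Two things are open. How high is the climb out of the tetrazole? And how much does that number move when the level is changed while the geometries stay as they are?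

A number means nothing until its convention is fixed: barriers are counted from the minimum at the reactant end of the path; unless something else is named they are given in electronic energy, in the gas phase, at B3LYP-D3(BJ)/def2-SVP.

For the height, the calculation gives the following: with the saddle point and the minima on both sides kept as optimised at B3LYP-D3(BJ)/def2-SVP, the barrier in electronic energy above the minimum at the reactant end of the path in the gas phase comes to 45.8 kcal/mol at B3LYP/def2-SVP, 52.5 kcal/mol at M06-2X/def2-TZVP and 45.8 kcal/mol at B3LYP-D3(BJ)/def2-SVP.

The next thing to know is where the path ends in energy. At the geometry's own level the calculation gives a reaction energy of 24.3 kcal/mol in electronic energy between the minima at the two ends of the path at B3LYP-D3(BJ)/def2-SVP in the gas phase. Next comes a reaction energy of 23.4 kcal/mol in electronic energy between the minima at the two ends of the path at B3LYP/def2-SVP//B3LYP-D3(BJ)/def2-SVP in the gas phase. The other functional gives a reaction energy of 22.8 kcal/mol in electronic energy between the minima at the two ends of the path at M06-2X/def2-TZVP//B3LYP-D3(BJ)/def2-SVP in the gas phase.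

What remains is the size of each shift of the barrier against the geometry's own level, in the same order of levels. According to the calculation, going from B3LYP-D3(BJ)/def2-SVP to B3LYP/def2-SVP//B3LYP-D3(BJ)/def2-SVP, in electronic energy in the gas phase, moves the barrier, counted from the minimum at the reactant end of the path, by 0.0 kcal/mol, which counts as about the same. For the other functional, going from B3LYP-D3(BJ)/def2-SVP to M06-2X/def2-TZVP//B3LYP-D3(BJ)/def2-SVP, in electronic energy in the gas phase, raises the barrier, counted from the minimum at the reactant end of the path, by 6.6 kcal/mol.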